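At the reactant end of the path stands a ketone that carries boron on its alpha carbon, and the reaction is drawn as `CC(C)[C:6](=[O:1])[CH2:9][B:2]1OCCCO1>>CC(C)[C:6]([O:1][B:2]1OCCCO1)=[CH2:9]`. On the left, C6 is the carbonyl carbon. It is doubly bonded to O1, and its two other bonds go to an isopropyl group and to the methylene carbon C9. C9 has a single bond to B2, and B2 has single bonds to the two oxygen atoms of its ring. That ring is closed by a chain of three carbon atoms. O1 has no bond to boron on this side. On the right, O1 carries B2, and C6 is joined by a double bond to C9, which is now a methylene end. The isopropyl group and the boron ring stand alike on both sides. The step drawn here, read from left to right, is a 1,3-shift of boron from carbon to oxygen in an alpha-boryl ketone.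

One bond forms and one breaks: B2-O1 forms and B2-C9 breaks. C9-C6 gains double-bond character, and C6-O1 drops to a single bond. O1 and C9 are both attached to C6, so O1, C6 and C9 make up the chain along which boron moves from one end to the other. On the left, boron has one bond to carbon and two to oxygen; on the right, all three of its bonds go to oxygen. No atom in either structure bears a formal charge. What the move costs in energy comes next.

What follows is electronic energy at B3LYP-D3(BJ)/def2-SVP in the gas phase, with each barrier counted from the minimum at the reactant end of the path, wherever nothing else is named. The charges are IAO charges and the bond orders are of Wiberg's kind, in the IAO basis. The atoms to look at along the path are boron and its two neighbours in the move, O1 and C9, through the bonds B2-O1 and B2-C9. Once 3% of the stretch of the path in which the bonds change lies behind, the electronic energy at B3LYP-D3(BJ)/def2-SVP in the gas phase has come to 8.8 kcal/mol above the minimum at the reactant end of the path; B2-O1 measures 2.25 Å (bond order 0.11), B2-C9 measures 1.60 Å (0.90).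

How high is the barrier to moving B2 from C9 to O1? The calculation finds a barrier of 26.9 kcal/mol in electronic energy above the minimum at the reactant end of the path at B3LYP-D3(BJ)/def2-SVP in the gas phase. Beside it stands a barrier of 25.4 kcal/mol in electronic energy above the minimum at the reactant end of the path at ωB97M-V/def2-TZVP//B3LYP-D3(BJ)/def2-SVP in the gas phase.

Where does the transition state lie? 44% of the stretch of the path in which the bonds change lies before the transition state. Early or late is judged here by the bond orders: on average the two forming and breaking bonds have come 53% of their way at the transition state (early under 40%, late over 60%), which makes it central; the place on the way, in per cent of the stretch, is a second measure. The path runs in one stage.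

Beyond the transition state, the two bonds on boron come up once more, B2-O1 and B2-C9. Once 51% of the stretch of the path in which the bonds change lies behind, the electronic energy at B3LYP-D3(BJ)/def2-SVP in the gas phase has come to 25.5 kcal/mol above the minimum at the reactant end of the path; B2-O1 measures 1.51 Å (bond order 0.74), B2-C9 measures 1.98 Å (0.37).

From the point at 51% of that stretch the energy has 36.8 kcal/mol yet to fall to the minimum at the product end of the path. For the whole step, the calculation gives a reaction energy that comes to -11.3 kcal/mol in electronic energy between the minima at the two ends of the path at B3LYP-D3(BJ)/def2-SVP in the gas phase.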